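I start with the drawing: `C1C(C)=NN(C(C[N:3](CC=C)CC=C)=O)[C@H]1c1cc(ccc1O)Br.C[CH2:1][Br:9]>>C1[C@H](c2cc(ccc2O)Br)N(C(C[N+:3]([CH2:1]C)(CC=C)CC=C)=O)N=C1C.[Br-:9]`. N3 carries two allyl groups and a methylene that joins it to an amide carbonyl. Further out, the amide nitrogen belongs to a five-membered ring with two nitrogens in it, and that ring carries a bromophenol group. C1 is a methylene with a methyl group on one side and Br9 on the other. Across the arrow N3-C1 forms and C1-Br9 breaks. In the product N3 bears four carbon groups and a formal positive charge, and Br9 stands alone as bromide. The drawing shows a displacement of halide from an alkyl halide by a tertiary amine.

As a chemist I want one number for this step, but which one? How large is the barrier, which kind of energy is it quoted in, and from where is it counted?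

For the numbers, energies are gas-phase electronic energy, counted from the separated molecules, unless said otherwise. Both energies and geometries stem from OrbMol v2, a neural network potential. On that footing this step has a barrier that comes to 17.5 kcal/mol above the separate molecules, in electronic energy. The barrier comes from a single starting conformer.

What happens on moving to free energy? Free energy (1 atm, 298 K, Grimme's treatment of low modes) instead of electronic energy lifts the barrier from the separate molecules by 15.6 kcal/mol. The step then has a barrier that comes to 33.1 kcal/mol above the separated molecules, in free energy. The treatment of low modes after Grimme places the entropy of each vibration between that of a harmonic oscillator and that of a free rotor, the softer the vibration the closer to the rotor, while zero-point energy and enthalpy stay harmonic.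

Now the other question: does the count have to begin with the two molecules apart, or can it begin with the pair once they have met? The same saddle point also carries a barrier that comes to 26.2 kcal/mol above the partners' complex, in electronic energy. The electronic barrier is 8.7 kcal/mol higher from the partners' complex than from the separate molecules. The free-energy figure to set beside it is a barrier that comes to 28.1 kcal/mol above the complex of the two partners, in free energy. The potential approximates ωB97M-V/def2-TZVPD.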